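Student: Looking at `N#C[C:6]1=[C:10](C#N)[C@@H:11]2[CH2:9][CH2:7][C@H:8]1[CH:3]=[C:4]2c1ccc(F)cc1>>N#C[c:6]1[c:10](C#N)[cH:11][c:4](-c2ccc(F)cc2)[cH:3][cH:8]1.[CH2:9]=[CH2:7]`, which bonds have to go, and what is each molecule on the two sides?

Tutor: Two bonds have to break, C11-C9 and C8-C7. As drawn, from left to right, this step is a retro-Diels-Alder loss of an alkene from a bicyclooctadiene to an arene. Take the reactant, `N#C[C:10]1=[C:6](C#N)[C@@H:8]2[CH:3]=[C:4](c3ccc(F)cc3)[C@H:11]1[CH2:9][CH2:7]2`. C11 and C8 are its bridgeheads, and three bridges of two carbons each run between them: C10 and C6 joined by a double bond, C4 and C3 joined by a double bond, and C9 and C7 joined by a single bond. C10 and C6 each carry a cyano group. C4 carries a para-fluorophenyl group, and C3 carries one hydrogen. C11 and C8 also carry one hydrogen each, and C9 and C7 are methylene carbons.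

Two molecules stand on the product side. One is ethene, `[CH2:9]=[CH2:7]`, made of C9 and C7, and C7-C9 rises to a double bond. The other is the arene `N#C[c:6]1[cH:8][cH:3][c:4](-c2ccc(F)cc2)[cH:11][c:10]1C#N`, whose ring runs from C6 through C10, C11, C4, C3 and C8 back to C6. In it, C4 stands para to C6 and meta to C10. C11 and C8, each bound to four atoms in the reactant, are bound to three in the arene. C11-C10, C11-C4, C6-C8 and C8-C3, drawn single in the reactant, are ring bonds of the arene, and C10-C6 and C3-C4, drawn double in the reactant, are ring bonds of it too. The energies are electronic, in the gas phase; the two levels differ in how the energy is computed, not in the structures: the geometries are those of B3LYP-D3(BJ)/def2-SVP; reaction energies are differences between the separate, relaxed molecules of the two sides. From B3LYP-D3(BJ)/def2-SVP to ωB97M-V/def2-TZVP this step's reaction energy goes from 4.4 kcal/mol to 6.7 kcal/mol; that is a shift of +2.3 kcal/mol. For this class (149 counted steps), shifts run from +2.4 kcal/mol to +5.3 kcal/mol in eight cases of ten, with a median of +3.6 kcal/mol; this step is among those counted and lies under that span. With a further step of this class in hand, the class's rule gives that step's reaction energy at ωB97M-V/def2-TZVP as the one at B3LYP-D3(BJ)/def2-SVP plus 3.6 kcal/mol; 1.7 kcal/mol is the margin, that span's farthest reach from its median; such a margin covers the move from one level to the other and says nothing of the error left at the second. This step by the rule: 4.4 kcal/mol plus 3.6 kcal/mol comes to 8.0 kcal/mol, where ωB97M-V/def2-TZVP gives 6.7 kcal/mol; the two values lie 1.3 kcal/mol apart, inside the margin; since the margin is the span's longer side, a step beyond the end nearer the median can still lie inside it.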